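`C[N:8]=[N+:7]=[N-:3].COC(C[C:6]#[CH:1])OC`

The azide nitrogen N8 carries a methyl group, while N7 and N3 carry no substituent. In the alkyne, C1 bears a hydrogen and C6 bears a methylene group attached to a carbon with two methoxy groups. The two molecules combine in `C[N:8]=[N+:7]=[N-:3].COC(C[C:6]#[CH:1])OC>>COC(C[c:6]1[n:3][n:7][n:8](C)[cH:1]1)OC`. As drawn, from left to right, this step is a 1,3-dipolar cycloaddition of an azide to an alkyne. The new bonds are N8-C1 and N3-C6, so two bonds form and a ring of five atoms closes in the product.

From the structures one would expect a plain thermal case. The forecaster reasoned that neither partner carried a group able to narrow the frontier-orbital gap. The forecaster expected the remote carbon with its two methoxy groups to have no meaningful electronic effect. The forecaster reasoned that contact between the methyl group on N8 and the hydrogen on C1 would add slightly to the barrier. The forecaster reasoned that two pi bonds would become two sigma bonds and that closing the triazole ring should release energy.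

Throughout, the level is ωB97M-V/def2-TZVP//B3LYP-D3(BJ)/def2-SVP in the gas phase, the energies are given in electronic energy and a barrier is counted from the separated molecules, unless something else is named. The calculation places the saddle point at a barrier of 19.8 kcal/mol above the separated molecules, in electronic energy at ωB97M-V/def2-TZVP//B3LYP-D3(BJ)/def2-SVP in the gas phase. The blind forecast of 27.0 kcal/mol for the barrier in electronic energy above the separated molecules at ωB97M-V/def2-TZVP//B3LYP-D3(BJ)/def2-SVP in the gas phase proved 7.2 kcal/mol too high.

The next kind of energy includes the vibrations at their lowest level, and this brings a barrier of 20.5 kcal/mol above the separated molecules, in electronic energy with zero-point energy at ωB97M-V/def2-TZVP//B3LYP-D3(BJ)/def2-SVP in the gas phase. Enthalpy yields a barrier of 20.2 kcal/mol above the separated molecules, in enthalpy at ωB97M-V/def2-TZVP//B3LYP-D3(BJ)/def2-SVP in the gas phase. Free energy with harmonic vibrations yields a barrier of 32.0 kcal/mol above the separated molecules, in free energy (harmonic, 1 atm) at ωB97M-V/def2-TZVP//B3LYP-D3(BJ)/def2-SVP in the gas phase. The treatment of low modes after Grimme places the entropy of each vibration between that of a harmonic oscillator and that of a free rotor, the softer the vibration the closer to the rotor, while zero-point energy and enthalpy stay harmonic. With this treatment the saddle point stands at a barrier of 33.1 kcal/mol above the separated molecules, in free energy (low modes after Grimme, 1 atm) at ωB97M-V/def2-TZVP//B3LYP-D3(BJ)/def2-SVP in the gas phase. The standard state comes next. The harmonic treatment then yields a barrier of 30.1 kcal/mol above the separated molecules, in free energy (harmonic, 1 M) at ωB97M-V/def2-TZVP//B3LYP-D3(BJ)/def2-SVP in the gas phase, and the treatment after Grimme yields a barrier of 31.2 kcal/mol above the separated molecules, in free energy (low modes after Grimme, 1 M) at ωB97M-V/def2-TZVP//B3LYP-D3(BJ)/def2-SVP in the gas phase.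

The other starting point is the complex that the two partners form. From there the climb comes out as a barrier of 23.0 kcal/mol above the complex of the two partners, in electronic energy at ωB97M-V/def2-TZVP//B3LYP-D3(BJ)/def2-SVP in the gas phase. The same zero carries a barrier of 26.2 kcal/mol above the complex of the two partners, in free energy (harmonic, 1 M) at ωB97M-V/def2-TZVP//B3LYP-D3(BJ)/def2-SVP in the gas phase. Counted from the complex of the two partners the barrier in electronic energy at B3LYP-D3(BJ)/def2-SVP in the gas phase is 4.6 kcal/mol higher than counted from the separated molecules. One caution: in a basis of this size each partner borrows the other's basis functions once the two are close, which lowers the complex and the transition state by a few kcal/mol against the separated molecules (basis-set superposition).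

The step has a reaction energy of -73.7 kcal/mol between the minima at the two ends of the path, in electronic energy at ωB97M-V/def2-TZVP//B3LYP-D3(BJ)/def2-SVP in the gas phase. It also has a reaction energy of -72.6 kcal/mol between the minima at the two ends of the path, in electronic energy at B3LYP-D3(BJ)/def2-SVP in the gas phase. The two sides show a reaction energy of -76.9 kcal/mol between the separate, relaxed molecules of the two sides, in electronic energy at ωB97M-V/def2-TZVP//B3LYP-D3(BJ)/def2-SVP in the gas phase. The blind forecast of -61.0 kcal/mol for the reaction energy in electronic energy between the separate, relaxed molecules of the two sides at ωB97M-V/def2-TZVP//B3LYP-D3(BJ)/def2-SVP in the gas phase proved 15.9 kcal/mol too high.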